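What sits on the atoms that have to react? The drawing has to answer that before any energy does: `Br/[CH:1]=[CH:6]/[CH:3]=[CH2:7].FC(F)[CH:2]=[O:5]>>FC(F)[C@@H:2]1[C@H:1](Br)[CH:6]=[CH:3][CH2:7][O:5]1`. Bromine stands on C1, at one end of the diene; C7, at the other end, is a methylene end with nothing on it. On the partner, C2 carries the difluoromethyl group and a double bond to O5.

As drawn, from left to right, this step is a hetero-Diels-Alder reaction of a diene with a heterodienophile.

Which bonds have to change? C1-C2 forms and C7-O5 forms, so two bonds are new and a six-membered ring closes in the product. C6-C3 rises to a double bond. C1-C6 drops to a single bond, C3-C7 drops to a single bond, and C2-O5 drops to a single bond.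

The saddle point between the two sides was located with B3LYP-D3(BJ)/def2-SVP, and the minima on both sides were optimised with it too. At that saddle point the reacting atoms form a ring of six atoms, and its shape is endo, with the difluoromethyl group as reference. What has to be known now? How high is the barrier, what is the reaction energy, and how far does each number depend on the level applied to these structures?

Energies are given in electronic energy at B3LYP-D3(BJ)/def2-SVP in the gas phase and a barrier is counted from the separated molecules, unless something else is named. The calculation finds a barrier of 15.9 kcal/mol in electronic energy above the separated molecules at B3LYP-D3(BJ)/def2-SVP in the gas phase. The reaction comes with a -34.4 kcal/mol reaction energy in electronic energy between the separate, relaxed molecules of the two sides at B3LYP-D3(BJ)/def2-SVP in the gas phase.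

A barrier belongs to a level. What do other levels give on the same structures? Each one that comes now is a single point on those geometries.

Take the second level. On those geometries it yields a barrier of 17.7 kcal/mol in electronic energy above the separated molecules at M06-2X/6-31G(d)//B3LYP-D3(BJ)/def2-SVP in the gas phase. For the reaction it yields a -41.1 kcal/mol reaction energy in electronic energy between the separate, relaxed molecules of the two sides at M06-2X/6-31G(d)//B3LYP-D3(BJ)/def2-SVP in the gas phase. How far is that barrier from the starting number? Going from B3LYP-D3(BJ)/def2-SVP to M06-2X/6-31G(d)//B3LYP-D3(BJ)/def2-SVP, in electronic energy in the gas phase, raises the barrier, counted from the separated molecules, by 1.8 kcal/mol.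

Now the third level. A sceptic asks for the same three numbers. The barrier comes out as a barrier of 14.3 kcal/mol in electronic energy above the separated molecules at PBE0-D3(BJ)/def2-SVP//B3LYP-D3(BJ)/def2-SVP in the gas phase. The reaction comes out with a -42.5 kcal/mol reaction energy in electronic energy between the separate, relaxed molecules of the two sides at PBE0-D3(BJ)/def2-SVP//B3LYP-D3(BJ)/def2-SVP in the gas phase. As for the shift, going from B3LYP-D3(BJ)/def2-SVP to PBE0-D3(BJ)/def2-SVP//B3LYP-D3(BJ)/def2-SVP, in electronic energy in the gas phase, lowers the barrier, counted from the separated molecules, by 1.6 kcal/mol.

One level remains. What does the calculation give there? On those geometries it brings a barrier of 18.6 kcal/mol in electronic energy above the separated molecules at PBE0-D3(BJ)/def2-TZVP//B3LYP-D3(BJ)/def2-SVP in the gas phase. Beside it stands a -36.4 kcal/mol reaction energy in electronic energy between the separate, relaxed molecules of the two sides at PBE0-D3(BJ)/def2-TZVP//B3LYP-D3(BJ)/def2-SVP in the gas phase. One question remains, the shift against the starting number: going from B3LYP-D3(BJ)/def2-SVP to PBE0-D3(BJ)/def2-TZVP//B3LYP-D3(BJ)/def2-SVP, in electronic energy in the gas phase, raises the barrier, counted from the separated molecules, by 2.7 kcal/mol.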